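`C[Si](C)(C)O[C:7]1=[C:6](C)[CH2:9][S@@:5](=O)[O:2][CH2:4]1>>C[Si](C)(C)O[C:7]([C:6](C)=[CH2:9])=[CH2:4].O=[S:5]=[O:2]`

`COC(=O)[C:7]1=[C:6](C)[CH2:9][S@@:5](=O)[O:2][CH2:4]1>>COC(=O)[C:7]([C:6](C)=[CH2:9])=[CH2:4].O=[S:5]=[O:2]`

Read from left to right, both reactions drawn here are of one class: each is a retro-hetero-Diels-Alder loss of sulfur dioxide from a sultine to a diene.

The two reactants differ at one position: C7 carries a trimethylsiloxy group, bound through oxygen, in the trimethylsiloxy member and a methoxycarbonyl group, bound through its carbonyl carbon, in the methoxycarbonyl member. Each reactant is a six-membered sultine ring running C7, C6, C9, S5, O2, C4 and back to C7, with a double bond between C6 and C7, a methyl group on C6 and an exocyclic oxygen on the sulfur atom S5. In both members C9-S5 breaks and C4-O2 breaks, and no bond forms between atoms that were unjoined in the reactant. The bonds left in the ring change as well: C9-C6 rises to a double bond, C7-C4 rises to a double bond, O2-S5 rises to a double bond, and C6-C7 drops to a single bond. The varied group sits on a ring atom that keeps all its neighbours, directly next to C4, an end of the C4-O2 bond that breaks; its own bond to C7 stays intact. The products are sulfur dioxide, made of S5, O2 and the exocyclic oxygen, and a diene with methylene ends at C4 and C9.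

All barriers here come from one level, B3LYP-D3(BJ)/def2-SVP, in the gas phase; both kinds of energy rest on the geometries computed at B3LYP-D3(BJ)/def2-SVP, and the harmonic frequencies are computed there too; gaps of 1.0 kcal/mol or less are left uncalled; the zero of both barriers is the reactant at its lowest located minimum; for the free energies every molecule counts as an ideal gas at 1 atm and 298.15 K.

In electronic energy the calculation gives 18.0 kcal/mol for the trimethylsiloxy member and 17.4 kcal/mol for the methoxycarbonyl member: 0.6 kcal/mol apart, and so too close to call.

In free energy one finds a barrier of 17.1 kcal/mol for the trimethylsiloxy member and of 15.6 kcal/mol for the methoxycarbonyl member: the two lie 1.5 kcal/mol apart, and the methoxycarbonyl member has the lower barrier.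

The barriers move by -0.9 kcal/mol for the trimethylsiloxy member and by -1.8 kcal/mol for the methoxycarbonyl member between electronic energy and free energy; the gap, the methoxycarbonyl member's barrier less the trimethylsiloxy member's, goes from -0.6 kcal/mol to -1.5 kcal/mol: a move of 0.9 kcal/mol.

Across 289 counted pairs of 249 reactions in this class, the same change of the kind of energy moves a barrier by 1.9 kcal/mol in the median and a pair's gap by 0.3 kcal/mol, sizes without sign; eight of ten gaps move by 0.6 kcal/mol or less; where the gap is called in electronic energy, in 148 pairs, the order holds in free energy in 138, turns in none and is too close to call in 10; the count takes in this pair too.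

Turning to a further pair of the class, the gap in free energy is usually found within 0.6 kcal/mol of the gap in electronic energy; a barrier by itself moves by 1.9 kcal/mol in the median, at least twice as far as a gap (0.3 kcal/mol); these numbers leave aside how near the harmonic treatment comes to the truth.

Worked on this pair: a move of 0.9 kcal/mol, beyond the allowance of 0.6 kcal/mol; and an order that cannot be called in electronic energy is called in free energy: the lower barrier is the methoxycarbonyl member's.

How often such an estimate holds was counted on some computed cases of the class; for further cases it may hold less often.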